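The forecaster saw the structures, the bonds that change, the level, the medium and the question, and no number of the calculation. The reaction as drawn is `CC(=O)O[C:4]([CH:7]=[CH2:6])=[CH2:5].CN(C)C(=O)[C:2]#[CH:9]>>CC(=O)O[C:4]1=[CH:7][CH2:6][CH:9]=[C:2](C(=O)N(C)C)[CH2:5]1`.

Which atoms meet? Partner A is `[CH2:6]=[CH:7][C:4](=[CH2:5])OC(C)=O`, which bears C4, C5, C6 and C7, and partner B is `[CH:9]#[C:2]C(=O)N(C)C`, which bears C2 and C9. In partner A, C4 carries the acetoxy group and stands between C5 and C7, and C7 is joined to C6, so C5 and C6 are the two methylene ends of the diene. In partner B, C2 carries the dimethylamide group and C9 carries a hydrogen. C6-C9 forms and C5-C2 forms, and a ring of six carbons closes. In that ring C7-C4 rises to a double bond, while C4-C5 and C6-C7 drop to single bonds. C9-C2, a triple bond as drawn, ends as a double bond.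

The step drawn here, read from left to right, is a Diels-Alder reaction with an alkyne as the dienophile.

Turning an acyl group about its bond to the alkyne carbon can give more than one saddle point, and only one of them is given here, so its barrier is not shown to be the lowest; a check of eight reactions of amide, aldehyde, trifluoromethyl ketone and diester alkynes (b3lyp-d3bj with def2-svp, up to five starts each) found two to four, the two lowest about the same in height on six, close on two.

What should the barrier be? The forecaster judged the ester oxygen a moderate donor, and it judged the dimethylamide a weak activator. It expected a barrier typical of a mildly polar reaction of this class, with the cost of bringing two molecules together included.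

What should the bonds look like at the transition state? The forecaster reasoned that C5 would be the more nucleophilic end, and it mistook C2 for the more electrophilic end, which in this alkyne is C9, the carbon β to the amide carbonyl. It expected C5-C2 to be the shorter of the forming bonds and C6-C9 the longer. The forecaster concluded that an exothermic step with such a barrier would have a central transition state.

Now the calculation, beginning with the energy. Energies are given in free energy (low modes after Grimme, 1 M) at B3LYP-D3(BJ)/def2-SVP in the gas phase and a barrier is counted from the separated molecules, unless something else is named. For the whole step it has a -50.4 kcal/mol reaction energy at B3LYP-D3(BJ)/def2-SVP in the gas phase, in free energy (low modes after Grimme, 1 M), between the separate, relaxed molecules of the two sides. The climb to the saddle point has parts of its own. The 16.0 kcal/mol of electronic energy to distort partner A, the 10.6 kcal/mol of electronic energy to distort partner B and the electronic interaction energy of -15.6 kcal/mol between them add up to the barrier of 11.0 kcal/mol in electronic energy above the separated molecules at B3LYP-D3(BJ)/def2-SVP in the gas phase. Three further barriers rest on the same optimised structures. One is a barrier of 27.0 kcal/mol at B3LYP-D3(BJ)/def2-TZVP//B3LYP-D3(BJ)/def2-SVP in the gas phase, in free energy (low modes after Grimme, 1 M), above the separated molecules. Another is a barrier of 29.7 kcal/mol at ωB97M-V/def2-TZVP//B3LYP-D3(BJ)/def2-SVP in the gas phase, in free energy (low modes after Grimme, 1 M), above the separated molecules. A third is a barrier of 30.9 kcal/mol at ωB97X-D/def2-TZVP//B3LYP-D3(BJ)/def2-SVP in the gas phase, in free energy (low modes after Grimme, 1 M), above the separated molecules. The main figure is a barrier of 24.4 kcal/mol at B3LYP-D3(BJ)/def2-SVP in the gas phase, in free energy (low modes after Grimme, 1 M), above the separated molecules. The blind forecast of 25.0 kcal/mol for the barrier in free energy (low modes after Grimme, 1 M) above the separated molecules at B3LYP-D3(BJ)/def2-SVP in the gas phase was 0.6 kcal/mol too high, which counts as a hit.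

How long are the forming bonds at that point? The saddle point carries a single imaginary frequency of 471i cm-1, and the reacting atoms form a ring of six atoms there. Its optimised structure has C6-C9 measuring 2.17 Å at the transition state. The forecast of 2.50 Å for C6-C9 was 0.33 Å too long. The other new bond appears as C5-C2 measuring 2.41 Å. The forecast of 2.20 Å for C5-C2 was 0.21 Å too short.

Charges are IAO charges and bond orders are Wiberg bond orders in the IAO basis. How far have the bonds come at the saddle point? The two new bonds stand at a C6-C9 bond order of 0.35 at the transition state and a C5-C2 bond order of 0.23. The diene part of the structure carries a C7-C4 bond order of 1.28, a C6-C7 bond order of 1.54 and a C4-C5 bond order of 1.57. Along the path the bonds change in one stage. In terms of progress, C6-C9 has made 34% of its change in bond order at the transition state, and C5-C2 has made 23% of its change in bond order. The two forming bonds have made 29% of their change in bond order on average. The blind forecast that the transition state would be central does not hold: this is an early transition state.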